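Let us put the step on the board: `c1cc2c(cc(nc2c(C[N:7]2[C@H](CO)[C@H]([C@H](C2)O)O)c1)C)Cl.C[CH2:3][Br:4]>>Cc1cc(Cl)c2cccc(C[N@+:7]3([CH2:3]C)C[C@H](O)[C@H](O)[C@H]3CO)c2n1.[Br-:4]`. The substrate holds a five-membered ring with two hydroxyl groups and a hydroxymethyl group on its carbons. N7 carries three carbons. One is a methylene that joins a fused pair of rings bearing a chlorine and a methyl group, and the other two are ring carbons. One of those ring carbons bears the hydroxymethyl group; the other is a plain methylene. In the bromoethane, C3 carries Br4 and a methyl group. Between the two sides, N7-C3 forms and C3-Br4 breaks. In the product N7 bears four carbons and a formal positive charge, and Br4 stands alone as bromide. The drawing shows a substitution of halide by a tertiary amine.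

How high is the saddle point between these pictures? And when we say "the barrier", which kind of energy do we mean, and from where do we count it? We need one convention on the board: barriers count from the isolated molecules, as gas-phase electronic energy, where nothing else is named. Both energies and geometries were computed with OrbMol v2, a neural network potential. For the saddle point of this step we write down a barrier of 23.0 kcal/mol in electronic energy above the separated molecules. One starting conformer stands behind the barrier.

Now we turn to free energy. In the treatment of low modes after Grimme, each vibration's entropy lies between that of a harmonic oscillator and that of a free rotor, the softer vibrations standing closer to the rotor, while zero-point energy and enthalpy stay harmonic. The same saddle point then carries a barrier of 37.9 kcal/mol in free energy (298 K and 1 atm, low modes after Grimme) above the separated molecules. Side by side, the barrier counted from the isolated molecules climbs by 14.9 kcal/mol as free energy replaces electronic energy.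

That leaves the other question: where does the count begin? With two partners we have a second zero to choose, and in electronic energy it gives a barrier of 32.1 kcal/mol in electronic energy above the complex of both partners. Counting from the complex of both partners instead of the isolated molecules adds 9.1 kcal/mol to the electronic barrier. In free energy the same count comes to a barrier of 33.3 kcal/mol in free energy above the partners' complex. The potential mimics ωB97M-V/def2-TZVPD.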